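The bonds to be made and broken in this case are read from the labelled atoms of `CCC[C:8]#[N+:3][CH-:9]/[C:2](C)=[N:1]/C>>CCC[c:8]1[n:3][cH:9][c:2](C)[n:1]1C`. The step drawn here, read from left to right, is a ring closure of a C-imidoyl nitrile ylide to an imidazole. On the left stands one open-chain molecule, the ylide, whose reacting atoms run in the order C8, N3, C9, C2, N1, with C8 and N1 at the two ends of that chain. As drawn, N3 carries a formal positive charge and C9 a formal negative charge. On the right stands again one molecule, the imidazole, a five-membered ring with two nitrogen atoms and no formal charge. C8-N1 forms, and it is the one new bond on the product side. No link between two atoms is gone on that side; what alters is the multiplicity of the drawn bonds. With the ring written in alternating single and double bonds, C8-N3 is a double bond where the ylide has a triple bond. C2-N1 drops to a single bond, and C9-C2 rises to a double bond. At the reacting atoms, C8 bears the propyl group, C2 and N1 bear a methyl group each, and C9 bears a hydrogen. In this class one molecule becomes another; the geometries, the harmonic frequencies and the energies all come from one level, B3LYP-D3(BJ)/def2-SVP in the gas phase; a reaction energy here is the product side's energy less the reactant side's, taken between the reactant and the product, each at its lowest located minimum; each species counts as an ideal gas at 1 atm, 298.15 K. For this step the calculation gives a reaction energy of -59.1 kcal/mol in electronic energy and of -54.7 kcal/mol in free energy: its correction is +4.4 kcal/mol. Of this correction +2.2 kcal/mol is zero-point energy and thermal enthalpy and +2.2 kcal/mol the entropy term. Over all 14,077 computed steps in which one molecule becomes another, whatever their class, none larger than 26 non-hydrogen atoms, the correction has a median of 0.0 kcal/mol, and four in five lie between -1.7 kcal/mol and +2.8 kcal/mol; where no class is known, nothing is added to the electronic reaction energy; keep a margin of 2.8 kcal/mol. Set apart as this class, 43 counted steps show a median correction of +4.9 kcal/mol, with +4.0 kcal/mol to +5.7 kcal/mol for four in five; the step told here stands inside that range. The reaction energy in free energy of a further step of this class is estimated by its electronic reaction energy plus 4.9 kcal/mol, the margin being 0.9 kcal/mol (how far that range reaches from its median); the margins told here describe the correction's spread, not the reaction energy's accuracy. Here the rule by the count of molecules leaves -59.1 kcal/mol as it stands, and the calculation gives -54.7 kcal/mol: a gap of 4.4 kcal/mol, outside that rule's margin of 2.8 kcal/mol. By the class's median, -59.1 kcal/mol plus 4.9 kcal/mol, the estimate for this step is -54.2 kcal/mol: a gap of 0.5 kcal/mol to the computed -54.7 kcal/mol, inside the class's margin of 0.9 kcal/mol; the nearer estimate is the class's. For steps of this kind the more reliable ωB97M-V/def2-TZVP puts the electronic reaction energy about 7 kcal/mol lower than B3LYP-D3(BJ)/def2-SVP does, which would make it about -66 kcal/mol for this step.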